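In `COC(=O)[C:3]1=[C:8](COC(C)=O)[CH2:1][S:7](=O)(=O)[CH2:2]1>>COC(=O)[C:3]([C:8](COC(C)=O)=[CH2:1])=[CH2:2].O=[S:7]=O`, the bonds to be broken are C1-S7 and C2-S7, and the bonds to be remade are C1-C8, C3-C2 and C8-C3. The step drawn here, read from left to right, is a cheletropic loss of sulfur dioxide from a 3-sulfolene to a diene. The reactant is a five-membered ring of C3, C8, C1, S7 and C2, with a double bond between C3 and C8. S7 is joined to the methylene carbons C1 and C2 and carries two oxo oxygens. Both alkene carbons of the ring are substituted, and their substituents differ. C3 bears a methyl ester group, attached through its carbonyl carbon. C8 bears an acetoxymethyl group, attached through its methylene carbon. C1 is bonded to C8 and C2 to C3: each ring methylene carbon lies between S7 and one alkene carbon, with two hydrogens and no further substituent. The ester group and the acetate group keep all their bonds as drawn. In the step, C1-S7 breaks and C2-S7 breaks, and S7 leaves the ring with its two oxygens as sulfur dioxide, the second product. C1-C8 rises to a double bond, C3-C2 rises to a double bond, and C8-C3 drops to a single bond. No pair of atoms that is unbonded in the reactant becomes bonded: every change within the carbon skeleton is a change of bond order. The organic product is an open-chain diene with methylene ends at C1 and C2, the acetoxymethyl group on C8 and the ester group on C3. Gas phase, electronic energies, barriers from the reactant at its lowest located minimum; the geometries come from B3LYP-D3(BJ)/def2-SVP. From B3LYP/def2-SVP to B3LYP-D3(BJ)/def2-SVP this step's barrier goes from 19.7 kcal/mol to 19.5 kcal/mol: by -0.2 kcal/mol. For that change the class's median is 0.0 kcal/mol over 477 steps computed alike; eight of ten lie between -1.0 kcal/mol and +1.1 kcal/mol; this step lies inside that span. A small median move, 0.0 kcal/mol: on a next step of this class computed alike allow for 1.1 kcal/mol around the barrier at B3LYP/def2-SVP with the median added: so near the sum came to the barrier at B3LYP-D3(BJ)/def2-SVP in eight of ten or more of these steps. This step's own sum, 19.7 kcal/mol, misses its barrier at B3LYP-D3(BJ)/def2-SVP by 0.2 kcal/mol: within the allowance. This step's barrier is better taken from ωB97M-V/def2-TZVP, which on the same geometries gives 33.4 kcal/mol.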